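`c12[n:4]c(n(c1nccc2)-c1c(C)cc(C)cc1C)[S:3][CH2:1][C:7]([NH:9][c:6]1c(F)ccc[cH:8]1)=[O:2]`

The part that moves is the C7-N9 bond, which joins the carbonyl carbon C7 to the nitrogen N9 carrying H9 and a fluorinated aryl ring. On the other side of C7, the methylene C1 leads through the sulfur S3 to an imidazopyridine core, which bears a mesityl group and holds the ring nitrogen N4.

`c12[n:4]c(n(c1nccc2)-c1c(C)cc(C)cc1C)[S:3][CH2:1][C:7]([NH:9][c:6]1c(F)ccc[cH:8]1)=[O:2]`

The motion is a turn around the carbon-nitrogen bond of an N-aryl amide. The side of O2 is held by C6 before the turn and by H9 after the turn. OrbMol v2 (a neural network potential) provided both energies and geometries.

The forecaster read the arrangement before the turn as that of an ordinary secondary amide, and judged it especially comfortable here, with H9 able to reach S3 or, better, N4, while lying close to the ortho fluorine and leaving the hydrogen on C8 in weak contact with O2. That network, it reasoned, would let the ring stay nearly coplanar with the amide. After the turn, H9 would sit beside O2, and the ring, pushed toward the methylene and its bulky thioether, would have to twist out of plane, giving up conjugation and the internal hydrogen bond. With little in the gas phase to compensate beyond some contact between the twisted ring and the heterocycle, it placed the second minimum clearly uphill. It traced the barrier to breaking the partial double bond between C7 and N9, and reasoned that nitrogen's lone pair, already shared somewhat with the aryl ring, would weaken the amide resonance and bring the barrier below that of a dialkyl amide. Against this it set the hydrogen bonding that had to be given up on the way, which would add somewhat to the climb. At the saddle point, it concluded, the lone pair would stop donating into the carbonyl, nitrogen would pyramidalise, and the axis would grow.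

Numbers mean gas-phase electronic energy, measured from the starting minimum. The turn costs a climb of 20.1 kcal/mol to the saddle point. The path started from a single initial conformer. The second minimum sits 6.5 kcal/mol above the first, leaving a return barrier of 13.6 kcal/mol. On the barrier the forecaster gave 17.0 kcal/mol, which is 3.1 kcal/mol too low. The guess for end minus start, 5.0 kcal/mol, was 1.5 kcal/mol too low.

The geometry can be followed outward from the axis. C7-N9 is 1.36 Å before the turn, 1.44 Å at the saddle point and 1.37 Å after the turn. The guess for the axis at the transition state, 1.43 Å, turned out 0.01 Å too short. At the transition state the angle sum at N9 comes to about 340°; it is 360° before the turn and 356° after the turn. At the transition state both groups on N9 lean toward O2, one on each face of the carbonyl plane. Only one of the two ways over the top was followed. Before the turn the dihedral angle O2-C7-N9-H9 is about 180°, at the transition state 63°, after the turn about 15°. The torsion O2-C7-N9-C6 runs from about 5° through -69° at the saddle to about 170°. The internal contact from the forecast can be traced as well: the distance H9···N4 passes from 2.0 Å before the turn to 3.6 Å at the saddle and to 3.7 Å after the turn. N9-C6 turns as well on the way. Before the turn the twist about N9-C6 (zero when flat) is about 0°, at the saddle point about 25°, after the turn about 65°. C1-C7 turns as well on the way. At the saddle point the torsion S3-C1-C7-O2 comes to -12°; it is about -100° before the turn and about -35° after the turn. C7-C1 passes from 1.52 Å before the turn to 1.51 Å at the saddle and to 1.52 Å after the turn. The potential approximates ωB97M-V/def2-TZVPD.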